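`COC(=O)[C:6]#[N+:1][S-:9].c1cc([C:7]2=[CH:5]CCC2)co1`

The bonds to be made are C6-C5 and S9-C7, and the drawing to read them from is this: `COC(=O)[C:6]#[N+:1][S-:9].c1cc([C:7]2=[CH:5]CCC2)co1>>COC(=O)[C:6]1=[N:1][S:9][C@@:7]2(c3ccoc3)CCC[C@@H:5]12`. The step drawn here, read from left to right, is a 1,3-dipolar cycloaddition of a nitrile sulfide to an alkene. Two molecules stand on the left. The nitrile sulfide `COC(=O)[C:6]#[N+:1][S-:9]` has a chain of three atoms, C6, N1 and S9, with a triple bond between C6 and N1, a formal plus charge on N1 and a formal minus charge on S9. The methyl ester group stands on C6, the carbon end of that chain. The alkene `[CH:5]1=[C:7](c2ccoc2)CCC1` is a cyclopentene, with its double bond C5-C7 inside the five-membered carbon ring. C7 carries a furan ring, and C5 carries one hydrogen. One molecule stands on the right, `COC(=O)[C:6]1=[N:1][S:9][C@@:7]2(c3ccoc3)CCC[C@@H:5]12`, and neither formal charge is left in it. The new bond C6-C5 joins the carbon end of the chain to the alkene carbon with the hydrogen, and the new bond S9-C7 joins the sulfur end to the alkene carbon with the furan ring. No pair of atoms comes apart: C5-C7 drops to a single bond, and C6-N1, triple on the left, is drawn double on the right. A new five-membered ring closes through C6, N1, S9, C7 and C5, and it shares the C5-C7 edge with the carbon ring. C5 and C7 begin as alkene carbons and end as saturated carbons, and both are stereocentres as drawn in the product.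

A reaction energy here is the product side's energy less the reactant side's, taken between the separate, relaxed molecules of the two sides; the class is one in which two molecules become one; the geometries, the harmonic frequencies and the energies all come from one level, B3LYP-D3(BJ)/def2-SVP in the gas phase; each species counts as an ideal gas at 1 atm, 298.15 K. This step's reaction energy is -47.7 kcal/mol in electronic energy and -29.9 kcal/mol in free energy: a correction of +17.8 kcal/mol. +15.4 kcal/mol is the entropy term by itself: two freely moving molecules have become one, which trades translation and rotation for vibration; the remaining +2.4 kcal/mol of the correction comes from zero-point energy and thermal enthalpy. Taking every class together, over 22,021 computed steps in which two molecules become one, none larger than 28 non-hydrogen atoms, the corrections centre on a median of +18.1 kcal/mol, with four in five between +16.1 kcal/mol and +19.7 kcal/mol; for a similar step of a class not counted here: add 18.1 kcal/mol to its electronic reaction energy; margin 2.0 kcal/mol. That count is mostly of cycloadditions, though, and a whole class of any kind can lie outside its margin, often at about 15 kcal/mol. In this one class 792 steps are counted: median correction +17.5 kcal/mol, four fifths of them between +16.2 kcal/mol and +18.8 kcal/mol; this step lies inside that range. To estimate the reaction energy in free energy of a further step of this class, add 17.5 kcal/mol to its electronic reaction energy and allow 1.3 kcal/mol, that range's farthest reach from its median; the margins told here describe the correction's spread, not the reaction energy's accuracy. The coarser rule, worked on this step, gives -29.6 kcal/mol where the calculation has -29.9 kcal/mol: 0.3 kcal/mol apart, inside the coarser rule's margin of 2.0 kcal/mol. With the class known, -47.7 kcal/mol plus 17.5 kcal/mol comes to -30.2 kcal/mol, which leaves 0.3 kcal/mol to the computed -29.9 kcal/mol, inside the class's margin of 1.3 kcal/mol; here the two rules come equally near. With the geometries unchanged, a better level, ωB97M-V/def2-TZVP, gives this step an electronic reaction energy of -57.1 kcal/mol.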